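The structure under study is `c1(ccc(Cc2c([nH]c(c(c2)C(=O)[NH:1][C@@H:5]2[C@H:2]([CH2:9][CH2:8][C@H:6]([OH:3])[CH2:10]2)[OH:4])=O)C)cc1)-n1cccn1`. The walk starts at the pyrazole ring, attached through a nitrogen to a benzene ring. Opposite that attachment, a methylene group links the benzene ring to a pyridone ring. The pyridone carbon next to the link carries a methyl group and stands beside the ring nitrogen, which bears a hydrogen. Past that nitrogen come the ring carbonyl and then a carbon bearing a carboxamide. The amide nitrogen N1 is bonded to C5, and here the moving part begins. Its atoms run C5-C10-C6-C8-C9-C2, and the C2-C5 bond closes the cyclohexane ring. C6 carries the hydroxyl group of O3, C2 carries the hydroxyl group of O4, and C10, C8 and C9 are methylene groups. The step is a cyclohexane ring passing out of its chair. The amide on C5 and the hydroxyl on C2 sit on neighbouring ring atoms, while C10 separates C5 from C6. The origin of geometries and energies is a neural network potential, OrbMol v2. Where do the groups on these ring atoms lie at the start? N1 on C5 is equatorial, O3 on C6 is equatorial and O4 on C2 is equatorial in the starting chair. What shapes bound the step? A chair stands at the start and a twist-boat at the end. The potential approximates ωB97M-V/def2-TZVPD. Does the ring pucker to the same depth at all three points? The ring's puckering amplitude is 0.58 Å in the chair, 0.58 Å in the transition structure and 0.78 Å in the twist-boat. Does the hydrogen H4 stay in place while the carbon frame folds? A turn about C2-O4 comes with the motion. How much energy does leaving the chair cost, and where does the final form lie against the start? Gas-phase electronic energy is meant, counted from the starting minimum, except where stated. The step carries a 9.1 kcal/mol barrier in electronic energy. The barrier belongs to a single starting conformer. The same step has a barrier of 9.8 kcal/mol in free energy at 298 K, low modes treated after Grimme, and the reverse direction has a barrier of 5.3 kcal/mol in electronic energy for the way back. Counted from the start, the final form is 3.8 kcal/mol higher in electronic energy. The free energy of the step at 298 K comes to 4.3 kcal/mol. Other ways out of this chair, and the other chair, were not computed.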